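Student: Here is the step I am looking at: `O=C1CC[N+:8](=[CH2:2])[N-:9]1.C[C:4]#[C:1]c1ccccc1Cl>>C[C:4]1=[C:1](c2ccccc2Cl)[N:9]2C(=O)CC[N:8]2[CH2:2]1`. How high is its barrier, and what does its transition state look like?

Tutor: The forecaster reasoned that the methylene carbon C2 should be the electrophilic end of the dipole and that N9 should be its nucleophilic end. That thought came from the structures alone, so let us follow this blind forecast before any number comes in, and read the drawing with care along the way.

The step drawn here, read from left to right, is a 1,3-dipolar cycloaddition of an azomethine imine to an alkyne.

Partner A is `[CH2:2]=[N+:8]1CCC(=O)[N-:9]1`, which bears C2, N8 and N9, and partner B is `C[C:4]#[C:1]c1ccccc1Cl`, which bears C1 and C4.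

Partner A is built on a five-membered ring that holds a carbonyl group. The ring nitrogen N8 carries the formal positive charge and is double-bonded to the outer methylene carbon C2. Its neighbour N9 carries the formal negative charge and is also bonded to the carbonyl carbon. Partner B has a triple bond between C4, which bears a methyl group, and C1, which bears an ortho-chlorophenyl group. Two bonds form in the same step, C2-C4 and N9-C1. C2-N8 drops to a single bond, and C4-C1 is drawn as a double bond in the product.

The forecaster expected C2 to attack C4 with N9 trailing toward C1. The forecaster reasoned that the ortho chlorine would hold N9 further away from C1. It expected C2-C4 to be the shorter of the two distances at the transition state. The forecaster reasoned that the barrier would carry three costs: an alkyne that was not electron-poor, the methyl and aryl substituents, and the lost delocalization of the dipole. The forecaster assumed that counting from the reactant complex would raise the apparent barrier slightly. The forecaster expected a strongly exothermic step, with two pi bonds traded for two sigma bonds. The forecaster concluded that the transition state would be central, with the forming bonds still long.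

Keep those thoughts in mind, and take the numbers one at a time, beginning with the geometry of the saddle point, then its cost, and then how far the bonding has come.

The optimised saddle point has a single imaginary frequency of 362i cm-1. Look at how that motion is shared: C2-C4 makes up 89% of the stretching of the two forming bonds in the imaginary mode, and N9-C1 makes up 11% of the stretching of the two forming bonds in the imaginary mode.

Take the new carbon-carbon bond, where the structure has a C2-C4 distance of 2.09 Å at the transition state. The forecast of 2.25 Å for C2-C4 was 0.16 Å too long. Along the path this bond reaches a C2-C4 distance of 1.52 Å at the product end of the path.

The new carbon-nitrogen bond stands at an N9-C1 distance of 2.52 Å at the transition state. The forecast of 2.45 Å for N9-C1 was 0.07 Å too short, which counts as a hit. Along the path this bond reaches an N9-C1 distance of 1.40 Å at the product end of the path.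

The orbitals of the two partners give another view of the pair: the gap from the HOMO of partner B to the LUMO of partner A at B3LYP-D3(BJ)/def2-SVP, 4.6 eV, is smaller than the gap from the HOMO of partner A to the LUMO of partner B at B3LYP-D3(BJ)/def2-SVP, 5.1 eV.

Now for what the climb costs. Unless the sentence names something else, read every energy as electronic energy at ωB97M-V/def2-TZVP on geometries from B3LYP-D3(BJ)/def2-SVP in the gas phase and every barrier as measured from the complex of the two partners. Each partner pays to reach its transition-state shape, and the electronic distortion energy of partner A at B3LYP-D3(BJ)/def2-SVP in the gas phase, 11.7 kcal/mol, and that of partner B, 10.8 kcal/mol, are about the same. The 11.7 kcal/mol of electronic energy to distort partner A, the 10.8 kcal/mol of electronic energy to distort partner B and the electronic interaction energy of -20.4 kcal/mol between them add up to the barrier of 2.1 kcal/mol in electronic energy above the separated molecules at B3LYP-D3(BJ)/def2-SVP in the gas phase. The height of the step itself is a barrier of 17.7 kcal/mol in electronic energy above the complex of the two partners at ωB97M-V/def2-TZVP//B3LYP-D3(BJ)/def2-SVP in the gas phase. The blind forecast of 19.0 kcal/mol for the barrier in electronic energy above the complex of the two partners at ωB97M-V/def2-TZVP//B3LYP-D3(BJ)/def2-SVP in the gas phase was 1.3 kcal/mol too high, which counts as a hit. Across the whole path, the step has a reaction energy that comes to -46.8 kcal/mol in electronic energy between the minima at the two ends of the path at ωB97M-V/def2-TZVP//B3LYP-D3(BJ)/def2-SVP in the gas phase.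

That leaves the look of the transition state, and a definition helps here: by bond order is meant the Wiberg bond order in the IAO basis, by charge the IAO charge, at B3LYP-D3(BJ)/def2-SVP. The forming bonds stand at a C2-C4 bond order of 0.39 at the transition state and an N9-C1 bond order of 0.17. C2-C4 has made 38% of its change in bond order, and N9-C1 has made 16% of its change in bond order. The two forming bonds have made 27% of their change in bond order on average. The blind forecast that the transition state would be central does not hold: the saddle point is early.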